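Notes to self on the acid plus hydroxyguanidine exchange. Start from what is drawn. The acid is `C[C:8](=O)[OH:6]`: C8 carries a methyl group, a carbonyl oxygen and the hydroxyl oxygen O6. The partner is `N[C:3](N)=[N:7]O`: C3 carries two amino groups and is doubly bonded to N7, and N7 carries a hydroxyl group of its own. The product is `C[C:8](=O)[N:7](O)[C:3](N)(N)[OH:6]`. In it N7 sits between the acetyl carbon C8 and C3, still with its hydroxyl group, and C3 has become a carbon with four single bonds: two amino groups, N7 and O6.

Bookkeeping of the bonds. C8-N7 forms. O6-C3 forms. C8-O6 breaks. C3-N7 drops to a single bond. The hydroxyl group on O6 travels as a unit, with its hydrogen still attached in the product. The reacting atoms C8, N7, C3 and O6 close a ring of four atoms at the transition state.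

What would one say from the structures alone? The forecaster reasoned that a four-centre arrangement gives poor overlap for the bonds being made and broken. It reasoned that nothing helps here, since the acid is not activated and no catalyst shuttles a proton. The forecaster argued that the two amino groups donate into C3 and leave it only moderately electrophilic, so the barrier should be high. The forecaster judged the product to be a high-energy species, so the transition state should lie late. On sequence, the forecaster pictured the lone pair on N7 attacking C8 as the opening motion. It expected C8-O6 to lengthen only once that new bond was far along, with O6 then swinging over to C3. The path should therefore run in two stages, nitrogen attack and then oxygen migration.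

Now the calculation. Conventions to fix before anything else: barriers are counted from the complex of the two partners; unless something else is named they are given in electronic energy, in the gas phase, at B3LYP-D3(BJ)/def2-SVP. Likewise, bond orders are Wiberg bond orders in the IAO basis and charges are IAO charges.

Walking along the path from the reactant end, the place to stop is the middle of the stretch, looking at all three ring bonds at once: 50% into the stretch of the path in which the bonds change, the electronic energy at B3LYP-D3(BJ)/def2-SVP in the gas phase stands at 46.8 kcal/mol above the complex of the two partners; C8-N7 is 1.56 Å long (bond order 0.80), O6-C3 is 1.98 Å long (0.28), C8-O6 is 1.79 Å long (0.49). Where is the top? The transition state comes at 54% of the stretch of the path in which the bonds change. The climb as the calculation has it is a barrier in electronic energy above the complex of the two partners at B3LYP-D3(BJ)/def2-SVP in the gas phase that comes to 47.4 kcal/mol. A single-point check on the same geometry yields a barrier in electronic energy above the complex of the two partners at ωB97M-V/def2-TZVP//B3LYP-D3(BJ)/def2-SVP in the gas phase that comes to 46.1 kcal/mol. On the height, the blind forecast of 40.0 kcal/mol for the barrier in electronic energy above the complex of the two partners at B3LYP-D3(BJ)/def2-SVP in the gas phase was 7.4 kcal/mol too low.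

Past the top, the thing to watch is where O6 now stands between its old carbon and its new one: 74% into the stretch of the path in which the bonds change, the electronic energy at B3LYP-D3(BJ)/def2-SVP in the gas phase stands at 33.0 kcal/mol above the complex of the two partners; C8-N7 is 1.46 Å long (bond order 0.96), O6-C3 is 1.53 Å long (0.80), C8-O6 is 2.14 Å long (0.11).

Do the bonds change one after the other? For the two new bonds, along the path C8-N7 changes before O6-C3. For the nitrogen attack against the loss of the hydroxyl group from C8: the blind forecast that C8-N7 would change before C8-O6 along the path has the numbers leaning in its favour: they put C8-N7 ahead at the middle of the stretch, though not by enough on every measure for a firm call. Position of the saddle point next: the forecast that the transition state would be late does not hold: judged by how far the bond changes have come, the transition state is central. The forecast that the path would run in two stages does not hold: the path runs in one stage.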